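`[CH:9]#[N+:3][S-:2].CC(=O)c1ccc([C:5]#[CH:6])cc1>>CC(=O)c1ccc(-[c:5]2[s:2][n:3][cH:9][cH:6]2)cc1`

`C[C:9]#[N+:3][S-:2].CC(=O)c1ccc([C:5]#[CH:6])cc1>>CC(=O)c1ccc(-[c:5]2[s:2][n:3][c:9](C)[cH:6]2)cc1`

The two reactions shown share their class: either one, taken from left to right as drawn, is a 1,3-dipolar cycloaddition of a nitrile sulfide to an alkyne.

Same alkyne in the hydrogen member and the methyl member: a benzene ring with an acetyl group on one carbon and, para to it, a terminal triple bond C6-C5, where C5 is the carbon bound to the benzene ring and C6 carries the hydrogen. The left-hand side of each reaction is that alkyne plus a nitrile sulfide, an open chain of C9, N3 and S2 with C9-N3 drawn triple, a formal plus charge on N3 and a formal minus charge on S2. The right-hand side of each is one neutral molecule with a five-membered ring of S2, N3, C9, C6 and C5, and the acetyl-bearing benzene ring hangs on C5. Bond changes, the same for both members: C9-C6 forms and S2-C5 forms, two new bonds, and these close the ring. No atom leaves. C9-N3 and C6-C5 are triple on the left-hand side and ring bonds on the right-hand side, so both triple bonds are gone, and the formal charges with them. The one changed group: the hydrogen member has a hydrogen on C9, the methyl member a methyl group there. On the left-hand side it sits on C9, the carbon end of the nitrile sulfide; on the right-hand side it sits on C9 as the ring carbon between N3 and C6: on both sides on an atom whose bonds change.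

The four numbers rest on the structures optimised in the gas phase; right-hand side less left-hand side, taken between the separate, relaxed molecules of the two sides: that is either member's reaction energy; neither the kind of energy nor the level changes: each number is an electronic reaction energy at B3LYP-D3(BJ)/def2-SVP; which member has the lower, that is the more negative, reaction energy is said only for differences above 1.0 kcal/mol.

In the gas phase the hydrogen member shows a reaction energy of -84.8 kcal/mol, the methyl member one of -80.5 kcal/mol; the two differ by 4.3 kcal/mol, with the hydrogen member the lower.

For the reaction energy in a conductor-like polarizable continuum model of toluene the calculation returns -83.0 kcal/mol for the hydrogen member and -77.8 kcal/mol for the methyl member: a difference of 5.2 kcal/mol, and the hydrogen member lies lower.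

The difference, the methyl member's reaction energy less the hydrogen member's, is what a formal exchange would cost or give: the methyl member's reaction forwards together with the hydrogen member's backwards.

The shifts from the gas phase to the conductor-like model of toluene are +1.8 kcal/mol (the hydrogen member) and +2.7 kcal/mol (the methyl member); that takes the difference from +4.3 kcal/mol to +5.2 kcal/mol: a change of 0.9 kcal/mol.

From 281 reactions of this class 363 pairs were formed and counted: by size, reaction energies shift by 1.8 kcal/mol in the median and differences change by 0.2 kcal/mol; eight in ten differences change by no more than 0.6 kcal/mol; a lower member is named in the gas phase in 186 pairs; in the conductor-like model of toluene that member stays lower in 176, gives way in none, and the call is too close in 10; that count includes this pair.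

In the case of one more pair from this class, the difference in the conductor-like model of toluene can be put equal to the one in the gas phase, a rule that is off by 0.6 kcal/mol or less eight times out of ten; the lower member stays the lower in 176 of 186 pairs that can be ranked; single reaction energies are shifted at least twice as much, 1.8 kcal/mol against 0.2 kcal/mol in the median; the accuracy of the continuum model is not what these counts test.

The rule, applied to this pair, misses by 0.9 kcal/mol, outside the 0.6 kcal/mol allowed; in the gas phase as in the conductor-like model of toluene, the lower reaction energy belongs to the hydrogen member.

How often such an estimate holds was counted on some computed cases of the class; for further cases it may hold less often.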